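Student: How far along its path does the saddle point of this step lie, and does the step go with its class?

Tutor: Begin with what sits on the reacting atoms in the reactant, `C[C@@H:8]1[C:3](=[O:5])[CH2:9][CH:6]=[C:1]1c1ccc(Cl)cc1`. C8 carries a methyl group and a hydrogen, and it is bonded to the carbonyl carbon C3, which bears O5. C9, on the other side of C3, is a methylene carbon with two hydrogens and no other group. C6 carries one hydrogen and is bonded to C9. C1 carries the chlorophenyl group, with the chlorine para to the point of attachment, and it shares a double bond with C6. C1 is also bonded to C8, so the chlorophenyl group and the methyl group stand on neighbouring carbons. The ring has five members, all of them carbon. C3 has C8 on one side and C9 on the other, so the carbonyl group is flanked by a methyl-bearing carbon and a plain methylene.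

Now the whole change as drawn: `C[C@@H:8]1[C:3](=[O:5])[CH2:9][CH:6]=[C:1]1c1ccc(Cl)cc1>>C/[CH:8]=[C:1](/c1ccc(Cl)cc1)[CH:6]=[CH2:9].[C-:3]#[O+:5]`.

As drawn, from left to right, this step is a cheletropic loss of carbon monoxide from a cyclic ketone to a diene.

Read the change off the labels. The left-hand side is one molecule, and the right-hand side has two: the diene `[CH2:9]=[CH:6]/[C:1](=[CH:8]\C)c1ccc(Cl)cc1` and carbon monoxide `[C-:3]#[O+:5]`. C8-C3 breaks, and C9-C3 breaks. These are the two bonds that tie C3 to the ring, so C3 leaves with O5 as one unit. C3-O5 rises to a triple bond, and as drawn C3 then bears a formal negative charge and O5 a formal positive charge. What remains of the ring is an open chain of four carbons: C8, C1, C6 and C9. C8-C1 rises to a double bond. C6-C9 rises to a double bond. C1-C6 drops to a single bond. No pair of atoms gains a bond it lacked in the reactant, and every hydrogen stays on the carbon that carried it. C8 keeps its methyl group and is a stereocentre in the reactant as drawn, while in the diene it is an alkene carbon. C1 keeps the chlorophenyl group and stands inside the diene chain, and C9 becomes its methylene end.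

At B3LYP-D3(BJ)/def2-SVP in the gas phase: electronic energies, counted from the minimum at the reactant end of the path; a bond's progress is the share made of its change in Wiberg bond order between the path's two ends.

The barrier comes to 57.0 kcal/mol, the reaction energy to +29.3 kcal/mol.

At the saddle point C8-C3 measures 2.02 Å (bond order 0.45) and C9-C3 measures 2.27 Å (bond order 0.33).

59%: so far, on the mean, the two breaking bonds have come at the saddle point; over 333 steps of the class, computed alike, the median is 58%, and the middle eight tenths run from 56% to 60%: this step lies at the upper edge of that span, within a point of its end.

Cut in two at their median reaction energy, +28.4 kcal/mol, these steps stand so: the less uphill half has its saddle points at a median of 57%, the other half at 58%: within a point of each other: in this class the two halves do not part; this step is of the more uphill half.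

Three classes computed alike, in the order of their median reaction energies, each with that median and with the median of how far the bonds have come at its saddle points: an epoxidation of an alkene by a peracid (the Prilezhaev reaction), 120 steps: -52.6 kcal/mol, 28%; a 1,3-dipolar cycloaddition of a sulfine (a thiocarbonyl oxide) to an alkene, 299 steps: -30.6 kcal/mol, 37%; this step's class, 333 steps: +28.4 kcal/mol, 58%.

Within 2 points of the median of this step's class: there lie eight of ten or more of its steps, and so much a next step of the class has to allow for. At the more reliable ωB97M-V/def2-TZVP the median reaction energy for the 1,3-dipolar cycloaddition of a sulfine to an alkene would be about -27 kcal/mol in place of -30.6 kcal/mol.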